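A: The forecaster saw the structures and was told which bonds change, but it saw no energy, no length and no bond order. Here is the step as drawn: `C[C@@]1(c2ccccc2)C[C@@H:8]2[C:6](=O)[O:5][C@H:7]1[CH:4]=[CH:2]2>>O=[C:6]=[O:5].C[C@@]1(c2ccccc2)C[CH:8]=[CH:2][CH:4]=[CH:7]1`.

B: What class of step is that?

A: As drawn, from left to right, this step is a retro-Diels-Alder loss of carbon dioxide from the bicyclic adduct of a 2-pyrone and an alkene.

B: Walk me through the atoms.

A: A six-membered carbon ring carries a quaternary carbon with a methyl and a phenyl group. C7 is bonded to that quaternary carbon, and C8 is bonded to the methylene group of the ring. O5 is attached to C7 and C6 is attached to C8, so the ester group bridges the ring. C2 and C4 share the double bond between the two bridgeheads.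

B: Which bonds go?

A: C8-C6 breaks and C7-O5 breaks. Carbon dioxide leaves, and O5-C6 rises to a double bond. In the ring, C8-C2 and C4-C7 rise to double bonds, and C2-C4 drops to a single bond.

B: What did the forecaster make of the barrier?

A: The forecaster reasoned that both bonds would break in concert in an allowed six-electron process. From that it guessed a value for the barrier.

B: And the two lengths?

A: The forecaster reasoned that the cleavage of C7-O5 would leave alkoxide-like character on O5, stabilized as the carbonyl group became part of carbon dioxide. It thought C8-C6 would be slower to break, so it expected C7-O5 to be the more stretched bond at the transition state and C8-C6 somewhat shorter.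

B: And the look of the transition state?

A: The forecaster reasoned that a strongly exothermic step should have an early transition state, with both bonds stretched only moderately.

B: Then to the calculation. Energies first?

A: Yes. Barriers are counted from the reactant at its lowest located minimum; unless something else is named they are given in enthalpy, in the gas phase, at ωB97M-V/def2-TZVP//B3LYP-D3(BJ)/def2-SVP. For the overall step the calculation has a reaction energy in enthalpy between the separate, relaxed molecules of the two sides at ωB97M-V/def2-TZVP//B3LYP-D3(BJ)/def2-SVP in the gas phase that comes to -5.4 kcal/mol. The climb comes out as a 37.5 kcal/mol barrier in enthalpy above the reactant at its lowest located minimum at ωB97M-V/def2-TZVP//B3LYP-D3(BJ)/def2-SVP in the gas phase. The blind forecast of 30.0 kcal/mol for the barrier in enthalpy above the reactant at its lowest located minimum at ωB97M-V/def2-TZVP//B3LYP-D3(BJ)/def2-SVP in the gas phase lies 7.5 kcal/mol under the calculated value.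

B: What happens to the carbon-carbon bond on the way up?

A: The path starts with C8-C6 at 1.53 Å at the reactant end of the path and reaches C8-C6 at 1.79 Å at the transition state. The forecast of 2.10 Å for C8-C6 is 0.31 Å longer than the calculated value.

B: The carbon-oxygen bond?

A: It goes from C7-O5 at 1.45 Å at the reactant end of the path to C7-O5 at 2.21 Å at the transition state. The forecast of 2.20 Å for C7-O5 is 0.01 Å shorter than the calculated value and counts as a hit.

B: What can we say beyond lengths?

A: The charges are IAO charges and the bond orders are of Wiberg's kind, in the IAO basis, at B3LYP-D3(BJ)/def2-SVP. In the ring, the transition state has a bond order of 1.27 for C8-C2 at the transition state, a bond order of 1.44 for C4-C7 and a bond order of 1.44 for C2-C4. The unit that leaves has a bond order of 1.51 for O5-C6.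

B: And the two breaking bonds?

A: The bond order of C8-C6 at the transition state, 0.59, is larger than that of C7-O5, 0.26. C8-C6 stands at 38% of its change in bond order at the transition state, and C7-O5 stands at 71% of its change in bond order. Along the path C8-C6 lags behind C7-O5.

B: Is there any intermediate stop on the path?

A: Along the path the bonds change in one stage, with a synchronicity of 0.69 at the transition state.

B: Where does that leave the transition state as a whole?

A: On average the two breaking bonds stand at 54% of their change in bond order at the transition state. The blind forecast that the transition state would be early does not hold: this is a central transition state.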